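One group on the azide is all that separates the two reactions: the vinyl member starts from `C=CN=[N+]=[N-]`, the cyanomethyl member from `N#CCN=[N+]=[N-]`, and both meet the same partner, `CC(=O)OCC1=CCCC1`.

The vinyl reaction as drawn is `C=C[N:5]=[N+:3]=[N-:2].CC(=O)OC[C:1]1=[CH:7]CCC1>>C=C[N:5]1[N:3]=[N:2][C@@:1]2(COC(C)=O)CCC[C@@H:7]12`. Two bonds form in it: N5-C7 and N2-C1. A ring of five atoms closes, and C7-C1 drops to a single bond, as does N5-N3. The varied group stands directly on N5, an atom that gains a bond in this step. N2 sits at the other end of the azide chain, two bonds away from N5.

This leaves three questions. What does exchanging the group on N5 do to the barrier? Does it touch the new bond at N5, the new bond at N2, or both? And does it reach the point where the step ends?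

The barrier comes first. What follows is electronic energy at ωB97M-V/def2-TZVP on geometries from B3LYP-D3(BJ)/def2-SVP in the gas phase, with each barrier counted from the separated molecules, wherever nothing else is named. From the cyanomethyl member to the vinyl member the barrier in electronic energy above the separated molecules at ωB97M-V/def2-TZVP//B3LYP-D3(BJ)/def2-SVP in the gas phase goes up by 2.1 kcal/mol, from 14.9 kcal/mol to 17.0 kcal/mol.

Next come the two new bonds at the saddle point, starting with the cyanomethyl member, whose group is the one joined through a methylene carbon. N2-C1 at the transition state of the cyanomethyl member, 2.19 Å, is shorter than N5-C7, 2.24 Å.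

How does the vinyl member look, with its group attached to N5 through a doubly bonded carbon? N5-C7 at the transition state of the vinyl member, 2.22 Å, and N2-C1, 2.19 Å, are about the same.

Set side by side, how do the two transition states compare in their distances and in the progress of their bonds? By bond order is meant the Wiberg bond order in the IAO basis, at B3LYP-D3(BJ)/def2-SVP. The two members are about the same in the N5-C7 distance, the N2-C1 distance, the mean share of their change in bond order that the two forming bonds have made and the synchronicity, all at the transition state.

Where on the path do the two saddle points stand? In the calculation, the transition state is early in both members.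

Where does the step end? The vinyl member arrives at `C=CN1N=N[C@@]2(COC(C)=O)CCC[C@@H]12`, the cyanomethyl member at `CC(=O)OC[C@]12CCC[C@H]1N(CC#N)N=N2`. For these two products, the reaction energy in electronic energy between the separate, relaxed molecules of the two sides at ωB97M-V/def2-TZVP//B3LYP-D3(BJ)/def2-SVP in the gas phase for the cyanomethyl member, -39.2 kcal/mol, and that for the vinyl member, -39.0 kcal/mol, are about the same.

One question remains: how does the barrier look at the level that supplied the geometries? In the calculation, the barrier in electronic energy above the separated molecules at B3LYP-D3(BJ)/def2-SVP in the gas phase for the vinyl member, 9.8 kcal/mol, is higher than that for the cyanomethyl member, 7.8 kcal/mol.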